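A substituted benzene ring and two cyano groups sit at the reacting carbons of this step: `O=Cc1cccc([C:8]#[N+:6][S-:3])c1.N#C[C:4]#[C:9]C#N>>N#C[c:4]1[c:8](-c2cccc(C=O)c2)[n:6][s:3][c:9]1C#N`.

The step drawn here, read from left to right, is a 1,3-dipolar cycloaddition of a nitrile sulfide to an alkyne.

What does the nitrile sulfide bring? In `O=Cc1cccc([C:8]#[N+:6][S-:3])c1` the atoms C8, N6 and S3 form a chain, with C8-N6 drawn as a triple bond. N6 carries a formal positive charge and S3 a formal negative charge. The two ends of this chain, C8 and S3, are the atoms that take up the new bonds. The benzene ring on C8 bears an aldehyde group at its meta position.

What does the alkyne bring? In `N#C[C:4]#[C:9]C#N` the triple bond is C4-C9, with one cyano group on C4 and another on C9. The two ends are alike as drawn, and swapping the labels C4 and C9 gives the same molecule.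

What stands on the right? The product `N#Cc1snc(-c2cccc(C=O)c2)c1C#N` holds a five-membered ring of three carbons, one nitrogen and one sulfur, and it carries no formal charges.

Which bonds are new? Two bonds form: C8-C4 joins the former nitrile sulfide carbon to one alkyne carbon, and S3-C9 joins the sulfur to the other.

What has become of the triple bonds? The atom pairs of C8-N6 and C4-C9 stay bonded, and on the right each pair is part of the ring. Every atom of the two reactants stands in this one product.

A single level serves throughout, B3LYP-D3(BJ)/def2-SVP in the gas phase, for geometries and harmonic frequencies too; throughout this class two molecules become one; for both reaction energies the reactant side's energy is taken off the product side's: a difference between the separate, relaxed molecules of the two sides. In electronic energy the reaction energy is -77.1 kcal/mol, with zero-point energy -73.8 kcal/mol: this step's correction comes to +3.3 kcal/mol. Zero-point energy is what vibrations hold even at absolute zero; one molecule made from two has more vibrations than the two had together. Leaving the class aside and counting all 22,029 computed steps in which two molecules become one, none larger than 28 non-hydrogen atoms, the median of the corrections is +4.5 kcal/mol and four in five fall between +3.4 kcal/mol and +5.6 kcal/mol; where no class is known, add 4.5 kcal/mol to the electronic reaction energy and keep a margin of 1.1 kcal/mol. That margin comes from the classes counted, most of them cycloadditions, and holds less often outside them. In this one class 396 steps are counted: median correction +4.1 kcal/mol, four fifths of them between +3.6 kcal/mol and +4.8 kcal/mol; this step's own correction lies under that range. On a further step of the class the estimate of the reaction energy with zero-point energy is its electronic reaction energy plus 4.1 kcal/mol, give or take 0.7 kcal/mol, as far as that range reaches from the median; neither margin says how accurate a reaction energy is at this level: each measures the spread of the correction. Here the rule by the count of molecules yields -72.6 kcal/mol and the calculation -73.8 kcal/mol: a gap of 1.2 kcal/mol, outside that rule's margin of 1.1 kcal/mol. With the class known, -77.1 kcal/mol plus 4.1 kcal/mol comes to -73.0 kcal/mol, which leaves 0.8 kcal/mol to the computed -73.8 kcal/mol, outside the class's margin of 0.7 kcal/mol; of the two the class's rule lands nearer. With the geometries unchanged, a better level, ωB97M-V/def2-TZVP, gives this step an electronic reaction energy of -88.9 kcal/mol.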